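Start with what is drawn, before you think about any energy. In `Cl[C:2](=[CH2:5])[CH:7]=[O:3]` you find a chlorine on C2. That same carbon carries the methylene end C5 and the aldehyde carbon C7, whose oxygen is O3. In `CO[CH:8]=[CH2:9]` a methoxy group sits on C8, and C9 is the unsubstituted methylene end. Written out, the step is `Cl[C:2](=[CH2:5])[CH:7]=[O:3].CO[CH:8]=[CH2:9]>>CO[C@H:8]1[O:3][CH:7]=[C:2](Cl)[CH2:5][CH2:9]1`. As drawn, from left to right, this step is a hetero-Diels-Alder reaction of a heterodiene with an alkene.

Which bonds change? You can read that off the drawing: C5-C9 forms and O3-C8 forms. The drawn product carries a six-membered ring. In that drawing C2-C7 is a double bond, while C5-C2, C7-O3 and C9-C8 are single bonds.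

What might you predict from these groups alone? From these structures the forecaster reasoned that the chlorine and the aldehyde oxygen would pull electron density away from C5. It reasoned that the methoxy group would push density onto C9. C8 should be left with partial positive character for O3 to approach. The forecaster expected this match of C5 with C9 and O3 with C8 to lower the barrier above the complex. The forecaster reasoned that the carbon ends would carry the largest orbital coefficients. C5-C9 was therefore expected to change before O3-C8. The exothermic ring closure should put the transition state early. The forecaster expected a path through one transition state in one continuous stage, with no intermediate.

Now walk along the path with me. What follows is electronic energy at B3LYP-D3(BJ)/def2-SVP in the gas phase, with each barrier counted from the complex of the two partners, wherever nothing else is named. Bond orders are Wiberg bond orders in the IAO basis and charges are IAO charges.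

Keep your eye on C5-C9 and O3-C8. 3% of the way along the stretch of the path in which the bonds change, the electronic energy at B3LYP-D3(BJ)/def2-SVP in the gas phase lies 6.2 kcal/mol above the complex of the two partners; C5-C9 measures 2.56 Å (bond order 0.09), O3-C8 measures 2.71 Å (0.03).

Where does the transition state lie? The transition state lies at 35% of the stretch of the path in which the bonds change.

How high is that saddle point? The calculation gives a 19.1 kcal/mol barrier at ωB97M-V/def2-TZVP//B3LYP-D3(BJ)/def2-SVP in the gas phase, in electronic energy, above the complex of the two partners. The path's own profile has a 13.8 kcal/mol barrier at B3LYP-D3(BJ)/def2-SVP in the gas phase, in electronic energy, above the complex of the two partners. The blind forecast of 14.0 kcal/mol for the barrier in electronic energy above the complex of the two partners at B3LYP-D3(BJ)/def2-SVP in the gas phase proved 0.2 kcal/mol too high, which counts as a hit.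

How far have the two forming bonds come at that saddle point? The blind forecast that the transition state would be early holds: early or late is judged here by the bond orders: on average the two forming bonds have come 33% of their way at the transition state (early under 40%, late over 60%), which makes it early; the place on the way, in per cent of the stretch, is a second measure.

Do C5-C9 and O3-C8 change together, or one after the other? C5-C9 has made half of its change by 35% of the stretch of the path in which the bonds change, and O3-C8 has made half of its change by 68% of that stretch. The blind forecast that C5-C9 would change before O3-C8 along the path holds: along the path C5-C9 changes before O3-C8.

Then look at C5-C9 and O3-C8 again. 50% of the way along the stretch of the path in which the bonds change, the electronic energy at B3LYP-D3(BJ)/def2-SVP in the gas phase lies 9.1 kcal/mol above the complex of the two partners; C5-C9 measures 1.70 Å (bond order 0.81), O3-C8 measures 2.36 Å (0.28).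

The path goes on beyond the point at 50% of that stretch: the energy there is still 40.7 kcal/mol above the minimum at the product end of the path. The whole step has a reaction energy of -31.6 kcal/mol at B3LYP-D3(BJ)/def2-SVP in the gas phase, in electronic energy, between the minima at the two ends of the path. The blind forecast that the path would run in one stage holds: the path runs in one stage.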